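In `C/[N+:8]([CH2-:9])=[CH:5]/C#N.CC(=O)N[CH:3]=[CH2:6]>>CC(=O)N[C@H:3]1[C@H:5](C#N)[N:8](C)[CH2:9][CH2:6]1` two bonds have to be made, C5-C3 and C9-C6, and no bond has to be broken outright. As drawn, from left to right, this step is a 1,3-dipolar cycloaddition of an azomethine ylide to an alkene.

The ylide is `[CH2-:9]/[N+:8](C)=[CH:5]\C#N`, and its reacting chain runs from C9 through N8 to C5. C9 is a methylene carbon with two hydrogens and a formal negative charge. N8 carries the formal positive charge and a methyl group, and it is drawn with a double bond to C5. C5 holds one hydrogen and the cyano group, which stands directly on this reacting carbon. The ylide as a whole is neutral, its two formal charges cancelling.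

The alkene is `[CH2:6]=[CH:3]NC(C)=O`, and its two carbons are C3 and C6. C6 is a methylene end with two hydrogens. C3 holds one hydrogen and the nitrogen of an acetamido group, and that nitrogen carries the acetyl group and a hydrogen of its own.

Of the four reacting carbons, C9 and C6 carry hydrogens alone, while C5 and C3 each carry one group besides a hydrogen. As drawn, C5-C3 forms between the two substituted carbons, and C9-C6 forms between the two methylene ends. C3-C6 and C5-N8 each drop to a single bond.

The product is `CC(=O)N[C@@H:3]1[CH2:6][CH2:9][N:8](C)[C@H:5]1C#N`, a saturated five-membered ring with one nitrogen in it. Going round this ring from N8, the atoms are C5, C3, C6 and C9, and C9 is bonded back to N8. C5 keeps the cyano group, its neighbour C3 keeps the acetamido group, and N8 keeps the methyl group, while C6 and C9 are now two adjacent methylene groups of the ring. The formal charges of the ylide are gone from the drawn product. C3 and C5 are stereocentres, each drawn with a defined configuration. The transition state of this step has the endo shape.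

Counted from the complex of the two partners, the energies are electronic, at B3LYP-D3(BJ)/def2-SVP in the gas phase; how far a bond has come is measured by the share made of its change in Wiberg bond order from end to end of the path. The step has a barrier of 10.6 kcal/mol and a reaction energy of -41.8 kcal/mol. At the saddle point C5-C3 measures 2.63 Å (bond order 0.20) and C9-C6 measures 2.18 Å (bond order 0.39). On the mean the two forming bonds have come 30% of their way at the saddle point; the 258 steps of its class computed alike show a median of 27%, eight of ten between 20% and 30%: this step lies at the upper edge of that span, within a point of its end. Halved at the median of their reaction energies, -43.0 kcal/mol, these steps show a median of 26% at the saddle points of the more downhill half and of 27% in the other half: within a point of each other: in this class the two halves do not part; this step is of the less downhill half. Over 87 classes computed alike the classes' saddle points lie at a median of 27% in the most downhill third of the classes, by their median reaction energies (-107.9 kcal/mol to -31.5 kcal/mol), of 39% in the middle third and of 51% in the third at the uphill end (-9.5 kcal/mol to +39.7 kcal/mol); this step's class, at -43.0 kcal/mol, stands in the first third; for related steps textbooks know this direction, the more downhill the earlier the saddle point, as the Hammond postulate. A next step of this step's class has 7 points to allow for around the class's median: eight of ten or more of its steps keep within that. On the same geometries the more reliable ωB97M-V/def2-TZVP gives this step a reaction energy of -52.2 kcal/mol. At ωB97M-V/def2-TZVP the median reaction energy for this step's class would be about -52 kcal/mol in place of -43.0 kcal/mol.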